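Notes to self, straight from the drawing. In `C/[N+:1]([CH2-:6])=[CH:3]\C#N`, C3 carries a cyano group and one hydrogen, N1 carries a methyl group and the formal positive charge, and C6 is a methylene end with the formal negative charge. In `CC(=O)[C:8](C)=[CH2:7]`, C8 carries an acetyl group and a methyl group, and C7 is the methylene end of the alkene. The product side is the single molecule `CC(=O)[C@@:8]1(C)[C@H:3](C#N)[N:1](C)[CH2:6][CH2:7]1`. As drawn, from left to right, this step is a 1,3-dipolar cycloaddition of an azomethine ylide to an alkene.

Two bonds form: C3-C8 and C6-C7. The product has a five-membered ring, running N1, C3, C8, C7, C6 and back to N1. C8-C7 drops to a single bond. The carbon-nitrogen double bond of the ylide is drawn as a single bond in the product, and the two formal charges are gone, leaving N1 a neutral amine nitrogen. C3 now binds N1, C8, the cyano carbon and one hydrogen. C8 now has four carbon neighbours: the acetyl carbon, the methyl carbon, C3 and C7. C3 and C8 are stereocentres, and the product is drawn as one definite stereoisomer.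

All energies are electronic energies in the gas phase; reaction energies are differences between the separate, relaxed molecules of the two sides; the geometries come from B3LYP-D3(BJ)/def2-SVP and stay the same at both levels. The reaction energy of this step is -44.6 kcal/mol at B3LYP/def2-SVP, -54.2 kcal/mol at B3LYP-D3(BJ)/def2-SVP; the shift is -9.6 kcal/mol. Among the 449 steps counted for this class, the shift has its median at -8.0 kcal/mol; -9.3 kcal/mol to -6.5 kcal/mol holds eight of ten; among those counted, this step lies under that span. On a further step of the class, the class's rule gives its reaction energy at B3LYP-D3(BJ)/def2-SVP as the one at B3LYP/def2-SVP less 8.0 kcal/mol, usually to within 1.5 kcal/mol (how far the span above reaches from its median); what the margin covers is the shift's spread among the counted steps, not the error of either level. For this step the rule yields -44.6 kcal/mol less 8.0 kcal/mol, that is -52.6 kcal/mol; at B3LYP-D3(BJ)/def2-SVP the calculation gives -54.2 kcal/mol, 1.6 kcal/mol away, outside the margin.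

How often such an estimate holds was counted on some computed cases of the class; for further cases it may hold less often.

With the geometries unchanged, a better level, ωB97M-V/def2-TZVP, gives this step a reaction energy of -62.4 kcal/mol.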